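Question: for the rearrangement `CO[c:3]1[c:6]([O:1][CH2:7][CH:12]=[CH2:2])[cH:13][cH:8][cH:10][cH:5]1>>CO[C@@:3]1([CH2:2][CH:12]=[CH2:7])[C:6](=[O:1])[CH:13]=[CH:8][CH:10]=[CH:5]1`, how high is the barrier at each of the levels applied to it, and by how much does each differ from the level of the geometry?

Answer. Start from the groups around the reacting atoms. In the reactant `[CH2:2]=[CH:12][CH2:7][O:1][c:6]1[cH:13][cH:8][cH:10][cH:5][c:3]1OC` the benzene ring carries two oxygen substituents on neighbouring carbons. C6 holds the allyl ether oxygen O1, and C3 next to it holds a methoxy group. The allyl chain runs from O1 through the methylene C7 and the central carbon C12 to the terminal methylene C2. In the product `[CH2:7]=[CH:12][CH2:2][C@@:3]1(OC)[CH:5]=[CH:10][CH:8]=[CH:13][C:6]1=[O:1]` the allyl group sits on C3, attached through C2, and C3 keeps its methoxy group, so C3 now has four single bonds and is a stereocentre.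

The bond changes are read from the two drawings. C3-C2 forms. O1-C7 breaks. C6-O1 rises to a double bond, giving a ketone. C7-C12 rises to a double bond. C12-C2 drops to a single bond. The six-membered carbon ring is left as a cyclohexadienone, its two remaining double bonds drawn at C13-C8 and C10-C5.

At the saddle point the reacting atoms O1, C7, C12, C2, C3 and C6 lie in a ring of boat shape. The saddle point and the minima on both sides were optimised at B3LYP-D3(BJ)/def2-SVP, and every other level is a single point on those geometries.

Before any energy, the convention: what follows is electronic energy at B3LYP-D3(BJ)/def2-SVP in the gas phase wherever nothing else is named, with each barrier counted from the reactant at its lowest located minimum.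

How high is the climb at each level? As the calculation has it, on the geometries optimised at B3LYP-D3(BJ)/def2-SVP, the saddle point's and those of the minima on both sides, the barrier in electronic energy above the reactant at its lowest located minimum in the gas phase comes to 36.2 kcal/mol at B3LYP-D3(BJ)/def2-SVP, 34.9 kcal/mol at B3LYP-D3(BJ)/def2-TZVP and 43.5 kcal/mol at ωB97M-V/def2-TZVP.

What does the step cost or return overall? At the level of the geometry the calculation finds a 13.8 kcal/mol reaction energy in electronic energy between the separate, relaxed molecules of the two sides at B3LYP-D3(BJ)/def2-SVP in the gas phase. With the same geometries the next value is a 12.7 kcal/mol reaction energy in electronic energy between the separate, relaxed molecules of the two sides at B3LYP-D3(BJ)/def2-TZVP//B3LYP-D3(BJ)/def2-SVP in the gas phase. The third computed value is an 11.0 kcal/mol reaction energy in electronic energy between the separate, relaxed molecules of the two sides at ωB97M-V/def2-TZVP//B3LYP-D3(BJ)/def2-SVP in the gas phase.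

Now the shifts against the level of the geometry, in the same order. For the barrier, going from B3LYP-D3(BJ)/def2-SVP to B3LYP-D3(BJ)/def2-TZVP//B3LYP-D3(BJ)/def2-SVP, in electronic energy in the gas phase, lowers the barrier, counted from the reactant at its lowest located minimum, by 1.3 kcal/mol. For the remaining level, going from B3LYP-D3(BJ)/def2-SVP to ωB97M-V/def2-TZVP//B3LYP-D3(BJ)/def2-SVP, in electronic energy in the gas phase, raises the barrier, counted from the reactant at its lowest located minimum, by 7.2 kcal/mol.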